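`CC(=O)[N-:2]/[N+:6](C)=[N:4]/C.CC[C:8]#[CH:5]>>CC[C:8]1=[CH:5][N:2](C(C)=O)[N:6](C)[N:4]1C`

`C/[N:4]=[N+:6](\C)[N-:2]C(=O)C(F)(F)F.CC[C:8]#[CH:5]>>CC[C:8]1=[CH:5][N:2](C(=O)C(F)(F)F)[N:6](C)[N:4]1C`

The pair shown is made of two reactions of a single class: each time, from left to right as drawn, a 1,3-dipolar cycloaddition of an azimine to an alkyne.

The two reactions differ at one place: the acyl group on N2 is an acetyl group in the acetyl member and a trifluoroacetyl group in the trifluoroacetyl member, with three fluorine atoms standing where the acetyl group has the three hydrogens of its methyl group. On the left-hand side of each reaction stand two separate molecules. One is an open chain of three nitrogen atoms, N2, N6 and N4: N2 carries the acyl group and a formal negative charge, N6 carries a methyl group and a formal positive charge, and N4, double-bonded to N6, carries a methyl group. The other is the alkyne, with a triple bond between C8 and C5, an ethyl group on C8 and a hydrogen on C5. On the right-hand side stands one molecule, a ring of five atoms in the sequence N2, N6, N4, C8, C5, with no formal charges. The right-hand side has two bonds that the left-hand side lacks: N4-C8 forms and N2-C5 forms. N4-N6 drops to a single bond, and C8-C5 drops to a double bond. The acyl group stands on N2 on both sides, directly on an atom whose bonds change; its carbonyl carbon is next to that atom, and the carbon bearing the three hydrogens or the three fluorine atoms is further off, two bonds from N2.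

For both members the reaction energy is taken between the separate, relaxed molecules of the two sides, right-hand side less left-hand side; the four reaction energies are electronic energies, computed at B3LYP-D3(BJ)/def2-SVP; reaction energies are ranked with their signs, the more negative being the lower, and not ranked at 1.0 kcal/mol or less apart; the four numbers rest on the structures optimised in the gas phase.

The acetyl member's reaction energy in the gas phase amounts to -64.3 kcal/mol, the trifluoroacetyl member's to -64.2 kcal/mol: a difference of 0.1 kcal/mol, too close to call.

In a conductor-like polarizable continuum model of toluene the reaction energy of the acetyl member is -61.4 kcal/mol and that of the trifluoroacetyl member -59.7 kcal/mol, so that the acetyl member lies 1.7 kcal/mol lower.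

Run the trifluoroacetyl member's reaction forwards and the acetyl member's backwards, on paper: the energy of that exchange is the trifluoroacetyl member's reaction energy less the acetyl member's.

The shifts from the gas phase to the conductor-like model of toluene are +2.9 kcal/mol (the acetyl member) and +4.5 kcal/mol (the trifluoroacetyl member): the difference goes from +0.1 kcal/mol to +1.7 kcal/mol, a change of 1.6 kcal/mol.

Within the class (570 counted pairs from 377 reactions), the median sizes are 3.7 kcal/mol for the shift of a reaction energy and 0.8 kcal/mol for the change of a difference; in eight pairs out of ten the change stays at 1.7 kcal/mol or less; a lower member can be named in the gas phase in 447 pairs: in the conductor-like model of toluene the same member is lower in 423, the other in none, and the call is too close in 24; the pairs counted for the class include this pair.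

If a pair is a new one of this class, estimate the difference in the conductor-like model of toluene by the one in the gas phase; eight times out of ten the two lie within 1.7 kcal/mol; the lower member stays the lower in 423 of 447 pairs that can be ranked; one reaction energy alone shifts by 3.7 kcal/mol in the median, at least double the 0.8 kcal/mol of a difference; the counts compare one setting with the other and give no verdict on the continuum model.

This pair's own difference changes by 1.6 kcal/mol between the two settings, within the rule's 1.7 kcal/mol; and a ranking is possible in the conductor-like model of toluene (the acetyl member lower) but not in the gas phase.

How often such an estimate holds was counted on some computed cases of the class; for further cases it may hold less often.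

With the geometries unchanged, a better level, ωB97M-V/def2-TZVP, gives gas-phase reaction energies of -62.3 kcal/mol for the acetyl member and -61.2 kcal/mol for the trifluoroacetyl member. By those values the acetyl member has the lower reaction energy.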